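Student: In `NC(=O)/C=C/C(N)=O`, how does an amide nitrogen get from its carbonyl carbon onto the alkene carbon, and how high is the climb?

Tutor: Start with what is drawn. The reactant `NC(=O)/[CH:5]=[CH:1]/[C:4](=[O:9])[NH2:8]` has an alkene, C5 and C1, with a primary amide group at each end. C1 carries the carbonyl carbon C4, which is bonded to the oxygen O9 and to the amino nitrogen N8. C5 carries the other amide group, which takes no part. In the product `NC(=O)[CH:5]([CH:1]=[C:4]=[O:9])[NH2:8]` the nitrogen sits on C5, and C4 is left with two double bonds, one to C1 and one to O9. The new bond N8-C5 forms and the old bond C4-N8 breaks. C5-C1 drops to a single bond, and C4-C1 rises to a double bond. The reacting atoms N8, C4, C1 and C5 form a ring of four atoms at the transition state.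

What would somebody say who had only these drawings? The forecaster reasoned that the stabilisation of the amide would be destroyed and that the conjugation of the two carbonyl groups through the alkene would be lost. It reasoned that the ring of four atoms would force the nitrogen lone pair to reach C5 at a poor angle, so a very costly climb was expected. The forecaster thought that the product would lie above the reactant, so the transition state should be late. The forecaster argued that the old bond to nitrogen would have to loosen before the nitrogen could reach C5, so the cleavage was expected to run ahead of the formation. The two changes were expected to overlap in one stage, with no intermediate.

Now walk along the computed path. Two conventions are needed for that: what follows is electronic energy at B3LYP-D3(BJ)/def2-SVP in the gas phase wherever nothing else is named, with each barrier counted from the minimum at the reactant end of the path, and by bond order is meant the Wiberg bond order in the IAO basis, by charge the IAO charge.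

Look at the start of the stretch and ask where the nitrogen stands between its two carbons. In the calculation, at 2% of the stretch of the path in which the bonds change the electronic energy at B3LYP-D3(BJ)/def2-SVP in the gas phase is 29.6 kcal/mol above the minimum at the reactant end of the path, with N8-C5 at 2.45 Å (bond order 0.05), C4-N8 at 1.41 Å (1.12).

Next, ask where the top of the path lies. The optimised saddle point marks a barrier in electronic energy above the minimum at the reactant end of the path at B3LYP-D3(BJ)/def2-SVP in the gas phase that comes to 58.9 kcal/mol. On the same geometries, a single-point energy yields a barrier in electronic energy above the minimum at the reactant end of the path at ωB97M-V/def2-TZVP//B3LYP-D3(BJ)/def2-SVP in the gas phase that comes to 60.5 kcal/mol. As for the height, the blind forecast of 65.0 kcal/mol for the barrier in electronic energy above the minimum at the reactant end of the path at B3LYP-D3(BJ)/def2-SVP in the gas phase was 6.1 kcal/mol too high.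

Where along the bond changes does that top come? The answer of the calculation is that the transition state comes at 38% of the stretch of the path in which the bonds change. On its position, the blind forecast that the transition state would be late does not hold: judged by how far the bond changes have come, the transition state is central.

Now step past the top and look again at the two bonds to N8. Beyond the saddle point, at 51% of the stretch of the path in which the bonds change the electronic energy at B3LYP-D3(BJ)/def2-SVP in the gas phase is 52.2 kcal/mol above the minimum at the reactant end of the path, with N8-C5 at 1.74 Å (bond order 0.81), C4-N8 at 1.61 Å (0.70).

That leaves two questions, the sequence of the two bonds and the shape of the path. Concerning the sequence, the blind forecast that C4-N8 would change before N8-C5 along the path is one that the numbers lean against: they put N8-C5 ahead, though not by enough on every measure for a firm call. The forecast that the path would run in one stage holds: the path runs in one stage.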